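In the step below, how far has each reacting bond come at the transition state, and how high is the barrier?

The reaction as drawn is `N#Cc1cccc([S@@:6](=O)[O:3][CH2:2][C:8](Cl)=[CH2:7])c1>>N#Cc1cccc([S:6](=O)([CH2:7][C:8](Cl)=[CH2:2])=[O:3])c1`. The step drawn here, read from left to right, is a [2,3] rearrangement of an allyl sulfinate to an allyl sulfone.

Start with the connections. In the reactant, S6 carries the aryl ring, a second oxygen and O3. O3 is joined to the methylene carbon C2, C2 is joined to C8, and C8 is doubly bonded to the methylene end C7. In the product, S6 is bonded to C7, and C2 has become the methylene end. So C7-S6 forms and C2-O3 breaks. C8-C2 rises to a double bond, C7-C8 drops to a single bond, and O3-S6 rises to a double bond. Which groups stand next to these atoms? The chlorine sits on C8, the central carbon of the allyl unit, and the cyano group stands meta to S6 on the aryl ring.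

Is there an intermediate between the two structures? In the calculation, the path runs in one stage. At the transition state, S6, O3, C2, C8 and C7 form a ring of five atoms. How long are the two reacting bonds there? The optimised structure has 2.50 Å for C7-S6 and 2.03 Å for C2-O3 at the transition state. For comparison, the ends of the path have a C2-O3 distance of 1.42 Å at the reactant end of the path and a C7-S6 distance of 1.84 Å at the product end of the path.

How far has each bond come? Here, bond orders are Wiberg bond orders in the IAO basis and charges are IAO charges, at B3LYP-D3(BJ)/def2-SVP. C7-S6 stands at 32% of its change in bond order at the transition state, and C2-O3 stands at 60% of its change in bond order. Along the path C7-S6 lags behind C2-O3. What has happened in the allyl unit by this point? Its two carbon-carbon bonds show a C8-C2 bond order of 1.40 at the transition state and a C7-C8 bond order of 1.47. Where, then, does the saddle point stand between reactant and product? On average the two forming and breaking bonds stand at 46% of their change in bond order, and the transition state is central.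

What happens to the charges on the two atoms of the sulfur-oxygen link? O3 carries a charge of -0.56 e on O3 at the reactant end of the path and a charge of -0.73 e on O3 at the transition state. S6 carries a charge of 1.24 e on S6 at the reactant end of the path and a charge of 1.46 e on S6 at the transition state.

Now the energy. Here, energies are given in electronic energy at ωB97M-V/def2-TZVP//B3LYP-D3(BJ)/def2-SVP in the gas phase and a barrier is counted from the minimum at the reactant end of the path, unless something else is named. How high is the climb? The calculation gives a barrier of 36.3 kcal/mol in electronic energy above the minimum at the reactant end of the path at ωB97M-V/def2-TZVP//B3LYP-D3(BJ)/def2-SVP in the gas phase. Where does the step end? The sulfone stands at the close of the path with a reaction energy that comes to -11.0 kcal/mol in electronic energy between the minima at the two ends of the path at ωB97M-V/def2-TZVP//B3LYP-D3(BJ)/def2-SVP in the gas phase.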